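The first thought on seeing these structures goes to the atoms that must join: `FC(F)(F)c1ccc(/[CH:2]=[S+:1]/[O-:9])cc1.FC(F)(F)[C:3]#[CH:5]>>FC(F)(F)c1ccc([C@@H:2]2[S:1][O:9][C:3](C(F)(F)F)=[CH:5]2)cc1`.

The step drawn here, read from left to right, is a 1,3-dipolar cycloaddition of a sulfine (a thiocarbonyl oxide) to an alkyne.

Partner A is `[O-:9]/[S+:1]=[CH:2]/c1ccc(C(F)(F)F)cc1`, which bears S1, C2 and O9, and partner B is `[CH:5]#[C:3]C(F)(F)F`, which bears C3 and C5.

What changes in the drawing? C2-C5 and O9-C3 are the two new bonds, and they close a ring of five atoms: S1, C2, C5, C3 and O9. C2-S1 drops to a single bond. The triple bond C5-C3 becomes the double bond of that ring. The trifluoromethyl group stays on C3, and the aryl group stays on C2.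

How should the two new bonds compare? The forecaster reasoned that the trifluoromethyl group on C3 would pull hardest on the terminal carbon C5. The forecaster expected C2 to attack there as the end of partner A with the greater electron density, a premise that is probably mistaken, since in a sulfine that end is normally the oxygen. The forecaster judged the oxygen end to be harder and less polarizable. From the forecaster's premises one would then expect C2-C5 to be the shorter forming bond at the transition state and O9-C3 to stay noticeably longer.

Where on the path should the saddle point lie? The forecaster expected both forming bonds to stay long at that point, so the transition state should sit midway along the path.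

What should the climb cost? The forecaster reasoned that the linear carbons of partner B would have to bend as the new bonds form. The forecaster argued that the step would also have to pay for lost freedom of rotation and translation on going from a complex to a cyclic arrangement. From these two costs the forecaster inferred a figure for the barrier.

The calculation takes up the path itself next. Along the path the bonds change in one stage.

How far apart are the two carbons at the saddle point? The optimised structure has C2-C5 measuring 2.24 Å at the transition state. The forecast of 2.15 Å for C2-C5 was 0.09 Å too short, which counts as a hit. The path ends with C2-C5 measuring 1.51 Å at the product end of the path.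

And the oxygen end of the ring? Here the saddle point has O9-C3 measuring 2.10 Å at the transition state. The forecast of 2.45 Å for O9-C3 was 0.35 Å too long. The closed ring carries O9-C3 measuring 1.35 Å at the product end of the path.

Now the bonding at the saddle point. The charges are IAO charges and the bond orders are of Wiberg's kind, in the IAO basis, at B3LYP-D3(BJ)/def2-SVP.

How far have the forming bonds come? The bond order of C2-C5 at the transition state, 0.32, and that of O9-C3, 0.30, are about the same. C2-C5 has made 31% of its change in bond order at the transition state, and O9-C3 has made 27% of its change in bond order. The two forming bonds have made 29% of their change in bond order on average. The calculation expresses the balance between them as a synchronicity of 0.92 at the transition state. The three bonds of the old framework stand at a C2-S1 bond order of 1.30 at the transition state, a C5-C3 bond order of 2.50 and an O9-S1 bond order of 1.17. The blind forecast that the transition state would be central does not hold: the transition state is early.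

That leaves the energies. Unless something else is named, an energy here is a free energy (harmonic, 1 atm) at B3LYP-D3(BJ)/def2-TZVP on geometries from B3LYP-D3(BJ)/def2-SVP in the gas phase, and a barrier is counted from the complex of the two partners.

Which pair of frontier orbitals lies closer? The gap from the HOMO of partner B to the LUMO of partner A at B3LYP-D3(BJ)/def2-SVP, 5.8 eV, is smaller than the gap from the HOMO of partner A to the LUMO of partner B at B3LYP-D3(BJ)/def2-SVP, 6.3 eV.

What does the whole step release? The two ends of the path are separated by a reaction energy in free energy (harmonic, 1 atm) between the minima at the two ends of the path at B3LYP-D3(BJ)/def2-TZVP//B3LYP-D3(BJ)/def2-SVP in the gas phase that comes to -39.1 kcal/mol.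

Does a surrounding continuum move the saddle point's energy? Going from the gas phase to a conductor-like polarizable continuum model of acetonitrile at B3LYP-D3(BJ)/def2-SVP, in electronic energy, raises the barrier, counted from the separated molecules, by 1.5 kcal/mol. With the second model of the same medium, going from the gas phase to the SMD (solvation model based on density) continuum model of acetonitrile at B3LYP-D3(BJ)/def2-SVP, in electronic energy, moves the barrier, counted from the separated molecules, by 0.5 kcal/mol, which counts as about the same.

How high, then, is the barrier itself? On the geometries optimised at B3LYP-D3(BJ)/def2-SVP, the saddle point's and those of the minima on both sides, the barrier in free energy (harmonic, 1 atm) above the complex of the two partners in the gas phase comes to 16.8 kcal/mol at B3LYP-D3(BJ)/def2-SVP, 16.5 kcal/mol at B3LYP-D3(BJ)/6-31G(d), 20.2 kcal/mol at PBE0-D3(BJ)/def2-TZVP, 25.3 kcal/mol at ωB97X-D/def2-TZVP and 21.9 kcal/mol at B3LYP-D3(BJ)/def2-TZVP. The blind forecast of 24.0 kcal/mol for the barrier in free energy (harmonic, 1 atm) above the complex of the two partners at B3LYP-D3(BJ)/def2-TZVP//B3LYP-D3(BJ)/def2-SVP in the gas phase was 2.1 kcal/mol too high.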